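`COC(=O)[c:1]1nc[cH:2][n:3][n:9]1.c1ccc([C:4]#[CH:6])nc1`

Begin with what sits on the reacting atoms. You have a six-membered ring with three nitrogen atoms. C1 carries the ester group and is bonded to N9. N9 is bonded to N3, and N3 is bonded to C2, which bears a hydrogen. In the other molecule, C4 carries a pyridine ring and C6 carries a hydrogen, with a triple bond between them. Here is the step as drawn: `COC(=O)[c:1]1nc[cH:2][n:3][n:9]1.c1ccc([C:4]#[CH:6])nc1>>COC(=O)[c:1]1nc[cH:2][c:4](-c2ccccn2)[cH:6]1.[N:3]#[N:9]`.

The step drawn here, read from left to right, is a Diels-Alder reaction of a triazine or pyridazine with an alkyne in which dinitrogen leaves in the same kinetic step.

From the saddle point the path followed at this level leads down to the aromatic ring and N2 and passes the bicyclic adduct's geometry without stopping at a minimum.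

Read the drawing with me: C1-C6 and C2-C4 form, C1-N9 and N3-C2 break, and N3 and N9 leave as dinitrogen. What might you make of this from the structures alone? The forecaster reasoned that the ester group on C1 would pull electron density out of the ring and lower its empty orbitals. The forecaster thought that an alkyne would be a sluggish partner and that the pyridine ring would offer little activation. It expected the loss of dinitrogen to pull the barrier down as well. The forecaster expected the two new carbon-carbon bonds to form first, and only then should N3 and N9 begin to depart. It reasoned that the one transition state would belong to the carbon-carbon bond formation and would lie early on the full way to the products, because the expulsion of nitrogen would still lie ahead. It reasoned that the path would run in two stages through that transition state: carbon-carbon bond formation, then a collapse that would eject dinitrogen.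

Now to the calculation. What follows is electronic energy at B3LYP-D3(BJ)/def2-SVP in the gas phase wherever nothing else is named, with each barrier counted from the complex of the two partners. By bond order is meant the Wiberg bond order in the IAO basis, by charge the IAO charge.

Take the four bonds by their labels, C1-C6, C2-C4, C1-N9 and N3-C2: at 2% of the stretch of the path in which the bonds change the electronic energy at B3LYP-D3(BJ)/def2-SVP in the gas phase is 17.8 kcal/mol above the complex of the two partners, with C1-C6 at 2.46 Å (bond order 0.09), C2-C4 at 2.50 Å (0.09), C1-N9 at 1.35 Å (1.37), N3-C2 at 1.34 Å (1.43).

Where is the transition state? The transition state lies at 17% of the stretch of the path in which the bonds change. The blind forecast that the transition state would be early holds: judged by how far the bond changes have come at the transition state, 20% on average (under 40% early, over 60% late), the transition state is early; the per cent of the stretch says where it lies on the way, which is another measure.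

How high is it? The calculation gives a 26.5 kcal/mol barrier in electronic energy above the complex of the two partners at ωB97M-V/def2-TZVP//B3LYP-D3(BJ)/def2-SVP in the gas phase. Beside it stands a 25.0 kcal/mol barrier in electronic energy above the complex of the two partners at B3LYP-D3(BJ)/def2-SVP in the gas phase. The blind forecast of 27.0 kcal/mol for the barrier in electronic energy above the complex of the two partners at B3LYP-D3(BJ)/def2-SVP in the gas phase lies 2.0 kcal/mol over the calculated value and counts as a hit.

Do the two new bonds move as a pair? Along the path C1-C6 and C2-C4 change together.

And the bonds that break? The blind forecast that C1-C6 would change before C1-N9 along the path holds: along the path C1-N9 lags behind C1-C6.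

And where does each of those two bonds reach the middle of its change? C1-C6 reaches half of its change at 30% of the stretch of the path in which the bonds change, and C1-N9 reaches half of its change at 59% of that stretch.

On the shape of the path, the blind forecast that the path would run in two stages holds: the path runs in two stages through a single transition state, with no minimum between them.

Now keep your eye on C1-N9 and N3-C2: at 74% of the stretch of the path in which the bonds change the electronic energy at B3LYP-D3(BJ)/def2-SVP in the gas phase is 29.6 kcal/mol below the complex of the two partners, with C1-C6 at 1.46 Å (bond order 1.14), C2-C4 at 1.47 Å (1.09), C1-N9 at 1.92 Å (0.44), N3-C2 at 1.74 Å (0.58).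

At 74% of that stretch the path is not yet at its end: the energy there lies 71.2 kcal/mol above the minimum at the product end of the path. The step as a whole has a -100.8 kcal/mol reaction energy in electronic energy between the minima at the two ends of the path at B3LYP-D3(BJ)/def2-SVP in the gas phase.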